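`FC(F)(F)[C:5]([CH:1]=[CH2:4])=[CH2:9].C1CC1[CH:3]=[O:2]>>FC(F)(F)[C:5]1=[CH:1][CH2:4][C@@H:3](C2CC2)[O:2][CH2:9]1`

`C[C:5]([CH:1]=[CH2:4])=[CH2:9].C1CC1[CH:3]=[O:2]>>C[C:5]1=[CH:1][CH2:4][C@@H:3](C2CC2)[O:2][CH2:9]1`

Each of the two reactions drawn here, read from left to right, is a hetero-Diels-Alder reaction of a diene with a heterodienophile.

One change between the two structures: the group on C5, trifluoromethyl in the trifluoromethyl member, methyl in the methyl member. Everything else in the drawings is shared, and the notes here cover both reactions at once. The molecule that carries C5 is a diene of four carbons in a chain: C9 doubly bonded to C5, C5 singly bonded to C1, C1 doubly bonded to C4. The varied group is its one substituent. The other molecule is cyclopropanecarbaldehyde: C3 is the aldehyde carbon, doubly bonded to O2, and it carries a cyclopropyl ring.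

Two bonds form: C4-C3 forms and C9-O2 forms. Nothing breaks outright. C3-O2 drops to a single bond, C4-C1 drops to a single bond, C5-C9 drops to a single bond, and C1-C5 rises to a double bond.

Where the group sits: C5 is an inner carbon of the diene. It takes on no new partner itself, and it is directly bonded to C9, which does.

Each product is a six-membered ring of C5, C1, C4, C3, O2 and C9, with one oxygen in the ring, the varied group on C5 and the cyclopropyl ring on C3, drawn as a stereocentre.

Every barrier below is an electronic energy in the gas phase; the zero of both barriers is the separated molecules; no structure is optimised anew for either level: the geometries are those of B3LYP-D3(BJ)/def2-SVP; at 1.0 kcal/mol or less a gap counts as too close to call.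

The trifluoromethyl member comes to a barrier of 30.2 kcal/mol at B3LYP/def2-SVP, the methyl member to one of 33.1 kcal/mol; the gap is 2.9 kcal/mol, and the lower barrier is the trifluoromethyl member's.

The trifluoromethyl member's barrier stands at 23.4 kcal/mol and the methyl member's at 26.3 kcal/mol at B3LYP-D3(BJ)/def2-SVP: the two lie 2.9 kcal/mol apart, and the trifluoromethyl member has the lower barrier.

Between B3LYP/def2-SVP and B3LYP-D3(BJ)/def2-SVP the two barriers move by -6.8 kcal/mol (the trifluoromethyl member) and -6.8 kcal/mol (the methyl member): taken as the methyl member's barrier less the trifluoromethyl member's, the gap is +2.9 kcal/mol before the change and after, no move to the tenth.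

For the 509 pairs counted in this class, which 516 reactions make up, barriers move by 7.2 kcal/mol in the median, gaps by 0.3 kcal/mol, each taken without its sign; in eight of ten pairs the gap moves by 0.8 kcal/mol at most; counted over the 349 pairs whose gap is called at B3LYP/def2-SVP: the same order at B3LYP-D3(BJ)/def2-SVP in 322, the other order in 2, too close to call in 25; this pair is one of those counted.

Turning to a further pair of the class, the gap at B3LYP-D3(BJ)/def2-SVP is estimated as the gap at B3LYP/def2-SVP, plus or minus 0.8 kcal/mol in eight cases of ten; the barriers themselves move at least twice as far: 7.2 kcal/mol in the median against 0.3 kcal/mol; these numbers are on the change of level alone, not on how true either level is.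

With 0.0 kcal/mol, the move of this pair's gap lies within the 0.8 kcal/mol that eight of ten keep; and the order stands: the lower barrier is the trifluoromethyl member's at B3LYP/def2-SVP and at B3LYP-D3(BJ)/def2-SVP.

How often such an estimate holds was counted on some computed cases of the class; for further cases it may hold less often.

Each member's transition state is the exo one; the endo paths are not compared here.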